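We start with a ring of five atoms on the board, written out for the formyl member: `COC(=O)C[N:1]=[N+:6]=[N-:3].C[C:9](C=O)=[CH2:4]>>COC(=O)C[N:1]1[N:6]=[N:3][CH2:4][C@:9]1(C)C=O`. N1, N6 and N3 come from the azide `COC(=O)C[N:1]=[N+:6]=[N-:3]`, and C4 and C9 come from the alkene `[CH2:4]=[C:9](C)C=O`. Two bonds form, N1-C9 and N3-C4, and they close the ring. C9-C4 drops to a single bond, and N1-N6 drops to a single bond as well. Let us label the chain with care: N1 carries the methylene next to the ester group, N6 stands in the middle, and N3 is the terminal nitrogen.

The azide is the same in all five members. What differs is one group on C9, the carbon that meets N1. C4 is a methylene end throughout, and C9 carries a methyl group throughout, so the varied group sits directly on a ring atom. Beside the formyl member we draw `[CH2:4]=[C:9](C)CO` for the hydroxymethyl member, `[CH2:4]=[C:9](C)[N+](=O)[O-]` for the nitro member, `[CH2:4]=[C:9](C)C` for the methyl member and `[CH2:4]=[C:9](C)OC` for the methoxy member. The methyl member has two methyl groups on C9.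

Let us sort them by the atom that joins the group to C9. Three members attach through carbon: formyl, hydroxymethyl and methyl. In the first two of these, that carbon also bears an oxygen. The nitro member attaches through nitrogen, and the methoxy member through oxygen. The ring at the transition state has five atoms in every member.

How high is the climb to that ring, and what moves along with it from one group to the next? We now need energies, and unless the sentence names something else, read every energy as electronic energy at ωB97M-V/def2-TZVP on geometries from B3LYP-D3(BJ)/def2-SVP in the gas phase and every barrier as measured from the separated molecules. For the reaction on the board the calculation finds a 16.0 kcal/mol barrier in electronic energy above the separated molecules at ωB97M-V/def2-TZVP//B3LYP-D3(BJ)/def2-SVP in the gas phase for the formyl member. We set two more members side by side: the barrier in electronic energy above the separated molecules at ωB97M-V/def2-TZVP//B3LYP-D3(BJ)/def2-SVP in the gas phase for the hydroxymethyl member, 15.0 kcal/mol, is lower than that for the nitro member, 16.8 kcal/mol. Then come the remaining two: the highest barriers in electronic energy above the separated molecules at ωB97M-V/def2-TZVP//B3LYP-D3(BJ)/def2-SVP in the gas phase in the series are about the same: 20.2 kcal/mol for the methyl member and 19.4 kcal/mol for the methoxy member. Across all five we have a range of 5.2 kcal/mol between the lowest and the highest value of the barrier in electronic energy above the separated molecules at ωB97M-V/def2-TZVP//B3LYP-D3(BJ)/def2-SVP in the gas phase in the series.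

Let us take one quantity at a time, beginning with the overall reaction energies. In rising order of the reaction energy in electronic energy between the separate, relaxed molecules of the two sides at ωB97M-V/def2-TZVP//B3LYP-D3(BJ)/def2-SVP in the gas phase: the hydroxymethyl member, -37.2 kcal/mol; the nitro member, -33.3 kcal/mol; the methoxy member, -32.2 kcal/mol; the methyl member, -30.7 kcal/mol; the formyl member, -29.0 kcal/mol. Does the reaction energy go along with the barrier here? Among the five members, in five of the seven pairs that differ in both, the lower barrier in electronic energy above the separated molecules at ωB97M-V/def2-TZVP//B3LYP-D3(BJ)/def2-SVP in the gas phase goes with the lower reaction energy between the separate, relaxed molecules of the two sides, in the other two with the higher: the two do not go one way together. We turn to the transition state itself and its two forming bonds, N1-C9 and N3-C4.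

A word on terms comes in at this point: by bond order is meant the Wiberg bond order in the IAO basis, by charge the IAO charge, at B3LYP-D3(BJ)/def2-SVP. Where on the path does the saddle point stand? In the calculation, the transition state is early in all five members. How evenly do the two bonds change? In rising order of the synchronicity at the transition state: the methoxy member, 0.71; the formyl member, 0.81, and the nitro member, 0.81, and the hydroxymethyl member, 0.82, about the same; the methyl member, 0.88. Which of the two new bonds has come further in the methoxy member? For that member, at the transition state of the methoxy member, N3-C4 is further along than N1-C9.

Now we write charges beside the ring atoms, beginning with the nitrogen that meets C9. In rising order of the charge on N1 at the transition state: the methoxy member, -0.28 e, and the hydroxymethyl member, -0.26 e, about the same; the methyl member, -0.23 e; the formyl member, -0.20 e, and the nitro member, -0.19 e, about the same. Next comes C4, the methylene end that meets N3. In rising order of the charge on C4 at the transition state: the methoxy member, -0.35 e; the hydroxymethyl member, -0.30 e, and the methyl member, -0.30 e, about the same; the nitro member, -0.27 e, and the formyl member, -0.26 e, about the same. Does the barrier go along with the charge on C4? Among the five members, in five of the six pairs that differ in both, the lower barrier in electronic energy above the separated molecules at ωB97M-V/def2-TZVP//B3LYP-D3(BJ)/def2-SVP in the gas phase goes with the less negative charge on C4 at the transition state, in the other one with the more negative; in one further pair the barrier differs though that charge does not. Now we come to C9, the carbon that bears the varied group. In rising order of the charge on C9 at the transition state: the formyl member, 0.01 e; the hydroxymethyl member, 0.06 e, and the nitro member, 0.07 e, and the methyl member, 0.08 e, about the same; the methoxy member, 0.27 e. Does the barrier go along with the charge on C9? Among the five members, in every pair that differs in both, the lower barrier in electronic energy above the separated molecules at ωB97M-V/def2-TZVP//B3LYP-D3(BJ)/def2-SVP in the gas phase goes with the less positive charge on C9 at the transition state; in three further pairs the barrier differs though that charge does not.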